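Notes to self on this step: `c1c(C)cc2[C@]([C:4](=[CH2:7])c3nc(no3)-c3ccccc3)(C(N(c2c1)CC)=O)O.F[C:6](F)F>>[CH2:7]([C:6](F)(F)F)[C:4]([C@]1(c2cc(C)ccc2N(CC)C1=O)O)c1nc(no1)-c1ccccc1`.

C7 is a terminal methylene carbon: two hydrogens, and C4 as its only carbon neighbour. C4 carries the oxadiazole ring, which itself bears a phenyl group, and it is joined to the ring carbon with the hydroxyl group. That hydroxyl carbon stands next to the lactam carbonyl, in the ring whose nitrogen has the ethyl group. C6 carries three fluorines and the unpaired electron.

As drawn, the step is an attack of a carbon radical on the methylene carbon of a vinyl arene.

Bookkeeping from the drawing: one new bond, C7-C6, forms. Nothing breaks. C7-C4 becomes a single bond, and in the product C4 is the carbon with the unpaired electron.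

Two questions for the geometry. How close are C6 and C7 in the transition structure? And how far has C7-C4 stretched there?

For the double bond, the computed geometry has a C7-C4 separation of 1.33 Å at the path's start. The partners stand with a C7-C6 separation of 2.59 Å at the saddle, alongside C7-C4 measuring 1.34 Å at the transition state. On the other side of the step there is C7-C6 measuring 1.52 Å at the product end, alongside C7-C4 measuring 1.49 Å at the end of the path.

Now the energies: what is the barrier, and where does the step finish? For these numbers, counting starts at the complex of the two partners, in gas-phase free energy (298 K and 1 atm, Grimme's treatment of low modes). The structures and energies stem from OrbMol v2, a neural network potential.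

The addition of C6 to C7 faces a 3.5 kcal/mol barrier. Over the whole step there is a reaction energy that comes to -39.7 kcal/mol between the two end minima. The start is one located arrangement of the partners, in one conformer, which need not be the lowest. The potential was trained to match ωB97M-V in def2-TZVPD.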